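Student: When `N[C:3](=[O:7])O` and `C/[CH:4]=[CH:2]/C` close up to the oxetane `C[C@@H]1O[C@@](N)(O)[C@H]1C`, where along the path does the top of the climb sit, and how high is it?

Tutor: Start with what the drawings show. In the acid, C3 carries an amino group and a hydroxyl group and is double-bonded to O7. In the alkene, C2 and C4 are joined by a double bond, and each of them bears one methyl group and one hydrogen. The product has a four-membered ring made of three carbons and one oxygen. To get there, C4-C3 forms and C2-O7 forms. C2-C4 drops to a single bond, and C3-O7 drops to a single bond as well. The labelled reaction is `N[C:3](O)=[O:7].C/[CH:4]=[CH:2]/C>>C[C@@H:4]1[C@:3](N)(O)[O:7][C@H:2]1C`.

Now consider what somebody would say who saw only these drawings. The forecaster reasoned that a symmetric closure of two double bonds into a small ring is electronically unfavourable, so the path should let one new bond run on alone. It reasoned that the amino and hydroxyl groups feed lone-pair density into the carbonyl group, and it expected the alkene carbon to reach the carbonyl carbon as the opening move. The forecaster pictured the oxygen swinging in afterwards to close the ring, so that the path would run as a bond-forming stage and a ring-closing stage. The forecaster argued that a stabilised carbonyl group and a carbon-carbon double bond are given up for a small ring, so the top of the climb should lie late. Unactivated partners and a deactivated carbonyl group, the forecaster thought, should make the climb costly.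

Two conventions are needed for the walk along the path. For the energies, the level is B3LYP-D3(BJ)/def2-SVP in the gas phase and the energies are given in electronic energy, unless something else is named; a barrier is counted from the complex of the two partners. For the bonds, by bond order is meant the Wiberg bond order in the IAO basis.

Look at the two gaps that have to close, carbon to carbon and carbon to oxygen, at a point on the reactant side: 26% into the stretch of the path in which the bonds change, the electronic energy at B3LYP-D3(BJ)/def2-SVP in the gas phase stands at 63.4 kcal/mol above the complex of the two partners; C4-C3 is 2.05 Å long (bond order 0.25), C2-O7 is 2.06 Å long (0.13).

Next, where is the summit? In the calculation, the transition state comes at 38% of the stretch of the path in which the bonds change. Its height appears as a barrier in electronic energy above the complex of the two partners at B3LYP-D3(BJ)/def2-SVP in the gas phase that comes to 67.0 kcal/mol. A second energy on the same geometry gives a barrier in electronic energy above the complex of the two partners at ωB97M-V/def2-TZVP//B3LYP-D3(BJ)/def2-SVP in the gas phase that comes to 66.3 kcal/mol. On the height, then: the blind forecast of 45.0 kcal/mol for the barrier in electronic energy above the complex of the two partners at B3LYP-D3(BJ)/def2-SVP in the gas phase lies 22.0 kcal/mol under the calculated value. The blind forecast that the transition state would be late does not hold: judged by how far the bond changes have come, the transition state is early.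

Now step over to the product side and look at the same two contacts again: 49% into the stretch of the path in which the bonds change, the electronic energy at B3LYP-D3(BJ)/def2-SVP in the gas phase stands at 64.0 kcal/mol above the complex of the two partners; C4-C3 is 1.88 Å long (bond order 0.61), C2-O7 is 1.94 Å long (0.49).

What remains is how the two new bonds stand to one another. Each has a midpoint of its own on the path: C4-C3 is half changed at 39% of the stretch of the path in which the bonds change, and C2-O7 is half changed at 48% of that stretch. Turning to the sequence, the blind forecast that C4-C3 would change before C2-O7 along the path has the numbers leaning in its favour: they put C4-C3 ahead, though not by enough on every measure for a firm call. As for the way the whole path is built, the forecast that the path would run in two stages does not hold: the path runs in one stage.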